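Three bonds have to be made or broken in `Fc1cc(F)cc(-c2cc[n:3]cc2)c1.[CH2:9]1[O:8][O:6]1>>Fc1cc(F)cc(-c2cc[n+:3]([O-:8])cc2)c1.[CH2:9]=[O:6]`: N3-O8 forms, while O8-O6 and O8-C9 break. The step drawn here, read from left to right, is an oxidation of a pyridine at nitrogen to its N-oxide by a dioxirane. The pyridine `Fc1cc(F)cc(-c2cc[n:3]cc2)c1` is a six-membered ring of five carbons and one nitrogen, N3, which is neutral and bonded to two ring carbons, each of which bears a hydrogen. On the ring carbon opposite N3 stands a phenyl ring, joined by a single bond, with fluorine atoms at both positions meta to that bond. The dioxirane `[CH2:9]1[O:8][O:6]1` is a three-membered ring of C9, O8 and O6. C9 is a methylene carbon bearing two hydrogens, and each oxygen is bonded to C9 and to the other oxygen, with no formal charge on either. The oxygen transferred is O8: both of its ring bonds, O8-O6 and O8-C9, are lost, and the three-membered ring opens. New in `[O-:8][n+:3]1ccc(-c2cc(F)cc(F)c2)cc1` is the N3-O8 bond: N3 now has three neighbours and a formal positive charge, and O8 bears a single bond and a formal negative charge. In the second product, formaldehyde `[CH2:9]=[O:6]`, O6-C9 rises to a double bond. The geometries come from B3LYP-D3(BJ)/def2-SVP; the barriers, electronic energies in the gas phase, count from the separated molecules. 10.7 kcal/mol at B3LYP-D3(BJ)/def2-SVP, 11.0 kcal/mol at B3LYP-D3(BJ)/def2-TZVP: this step's barrier moves by +0.3 kcal/mol between the two. Computed alike, 33 steps of its class show a median move of +0.9 kcal/mol; between +0.2 kcal/mol and +2.2 kcal/mol fall eight of ten moves: this step lies inside that span. A median move of +0.9 kcal/mol is less than the scatter around it: the allowance counts for more than the median; take what B3LYP-D3(BJ)/def2-SVP gives for the barrier of a next step computed alike, add the class's median, and the result estimates the B3LYP-D3(BJ)/def2-TZVP barrier within an allowance of 1.3 kcal/mol: in eight of ten cases or more a counted step stayed within the allowance. With no median added, this step's two barriers, 10.7 kcal/mol and 11.0 kcal/mol, are 0.3 kcal/mol apart; after the median is added the sum, 11.6 kcal/mol, stands 0.6 kcal/mol away, within the allowance; here the barrier at B3LYP-D3(BJ)/def2-SVP taken as it is lies nearer than the sum. This step belongs to the 33 steps counted.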